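A: Start with the drawn reactant, `C[S:8][O:6][C@H:3](c1cccnc1)[C:5]#[CH:4]`. C3 carries a hydrogen, a pyridine ring, O6 and the alkyne carbon C5. C5 is triple-bonded to C4, which ends the chain with its hydrogen. O6 links C3 to S8, and S8 carries a methyl group.

B: And the product, `C[S@:8]([CH:4]=[C:5]=[CH:3]c1cccnc1)=[O:6]`?

A: There S8 holds the methyl group, O6 and C4, while C4, C5 and C3 make up an allene with the pyridine ring on C3. C4-S8 forms and C3-O6 breaks. C5-C3 rises to a double bond, and O6-S8 gains double-bond character. C4-C5, drawn triple in the reactant, is drawn double in the product.

A: As drawn, from left to right, this step is a [2,3]-sigmatropic rearrangement of a propargylic sulfenate to an allenyl sulfoxide.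

B: Which atoms make up the ring at the saddle point?

A: C3, O6, S8, C4 and C5: the reacting atoms form a ring of five atoms there.

B: Where do the geometries come from?

A: The saddle point and the minima on both sides were optimised at B3LYP-D3(BJ)/def2-SVP. The levels ωB97M-V/def2-TZVP and ωB97X-D/def2-SVP are single points on those geometries.

B: Which way does the barrier shift at each of those two levels, and by how much? Take them one at a time.

A: Barriers are counted from the reactant at its lowest located minimum; unless something else is named they are given in electronic energy, in the gas phase, at B3LYP-D3(BJ)/def2-SVP. Set against B3LYP-D3(BJ)/def2-SVP, ωB97M-V/def2-TZVP//B3LYP-D3(BJ)/def2-SVP raises the barrier, counted from the reactant at its lowest located minimum, by 4.0 kcal/mol, both in electronic energy in the gas phase.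

B: And the other single-point level?

A: Set against B3LYP-D3(BJ)/def2-SVP, ωB97X-D/def2-SVP//B3LYP-D3(BJ)/def2-SVP raises the barrier, counted from the reactant at its lowest located minimum, by 7.9 kcal/mol, both in electronic energy in the gas phase.

B: Now the barriers themselves. How high is the saddle point at each of the three levels?

A: On the geometries optimised at B3LYP-D3(BJ)/def2-SVP, the saddle point's and those of the minima on both sides, the barrier in electronic energy above the reactant at its lowest located minimum in the gas phase comes to 17.9 kcal/mol at B3LYP-D3(BJ)/def2-SVP, 22.0 kcal/mol at ωB97M-V/def2-TZVP and 25.8 kcal/mol at ωB97X-D/def2-SVP.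

B: What remains is the step as a whole. What is its reaction energy at each level?

A: For the geometry's own level the calculation returns a reaction energy in electronic energy between the separate, relaxed molecules of the two sides at B3LYP-D3(BJ)/def2-SVP in the gas phase that comes to 0.5 kcal/mol. The next single point yields a reaction energy in electronic energy between the separate, relaxed molecules of the two sides at ωB97M-V/def2-TZVP//B3LYP-D3(BJ)/def2-SVP in the gas phase that comes to -6.3 kcal/mol. The remaining one gives a reaction energy in electronic energy between the separate, relaxed molecules of the two sides at ωB97X-D/def2-SVP//B3LYP-D3(BJ)/def2-SVP in the gas phase that comes to 3.2 kcal/mol.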